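Student: Which bonds have to be made and which broken when these two molecules combine, `C[N+:6](=[CH2:1])[N-:3]C(=O)C(F)(F)F.N#CC[C:7]#[CH:8]>>C[N:6]1[CH2:1][C:7](CC#N)=[CH:8][N:3]1C(=O)C(F)(F)F`, and what sits at the atoms involved?

Tutor: Two bonds have to be made, C1-C7 and N3-C8, and on the breaking side no pair of atoms comes apart: C1-N6 drops to a single bond, and C7-C8, a triple bond in the alkyne, is a double bond in the product. As drawn, from left to right, this step is a 1,3-dipolar cycloaddition of an azomethine imine to an alkyne.

Let us take the molecules one at a time. The azomethine imine is `[CH2:1]=[N+:6](C)[N-:3]C(=O)C(F)(F)F`. Its C1 is a methylene end, carrying two hydrogens and joined by a double bond to N6. N6 bears a methyl group and the formal positive charge, and it is singly bonded to N3. N3 bears the formal negative charge and an acyl group: a carbonyl carbon that in turn holds a trifluoromethyl group.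

The alkyne is `[CH:8]#[C:7]CC#N`. Its C8 is the terminal carbon, with one hydrogen; C7, the other carbon of the triple bond, holds a methylene group that bears a cyano group.

The product is `C[N:6]1[CH2:1][C:7](CC#N)=[CH:8][N:3]1C(=O)C(F)(F)F`, one neutral molecule with a five-membered ring of three carbons and two adjacent nitrogens. In it, C1 is a methylene between N6 and C7, and N3 is joined to both N6 and C8. The formal charges of N6 and N3 are gone.

One set of geometries, optimised at B3LYP-D3(BJ)/def2-SVP, serves both levels; electronic energies in the gas phase are used throughout; by reaction energy is meant the difference between the separate, relaxed molecules of the two sides. This step's reaction energy reads -55.5 kcal/mol at B3LYP/def2-SVP and -62.9 kcal/mol at B3LYP-D3(BJ)/def2-SVP: a shift of -7.4 kcal/mol. Within the class, over 137 counted steps, the shift has a median of -7.9 kcal/mol, eight of ten from -9.4 kcal/mol to -6.8 kcal/mol; among those counted, this step lies inside that span. As to a further step of the class, take 7.9 kcal/mol off its reaction energy at B3LYP/def2-SVP to estimate the one at B3LYP-D3(BJ)/def2-SVP, usually to within 1.5 kcal/mol, as far as that span reaches from the median; the margin is on the shift between the two levels alone, not on how accurate either level is. Worked on this step, -55.5 kcal/mol less 7.9 kcal/mol makes -63.4 kcal/mol, against -62.9 kcal/mol at B3LYP-D3(BJ)/def2-SVP, a gap of 0.5 kcal/mol, inside the margin.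

How often such an estimate holds was counted on some computed cases of the class; for further cases it may hold less often.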